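`[H]/N=[CH:6]\[N:2](C)/[C:9](=N/[H])[C:1](=O)O`

The ring of reacting atoms at the saddle point of this step has four members, C1, C6, N2 and C9, and the step as drawn is `[H]/N=[CH:6]\[N:2](C)/[C:9](=N/[H])[C:1](=O)O>>C[N:2]=[C:9]=N.[H]/N=[CH:6]\[C:1](=O)O`. The steps classed with this one are steps that start from one molecule, taken from two public data sets and computed anew; they share one pattern of bonds with it: a carbon-carbon bond forms, a carbon-carbon bond breaks, a carbon-nitrogen bond breaks and a carbon-nitrogen single bond becomes a double bond. The sorting looks at the changing bonds and at which of them share an atom, at nothing beyond in the molecule; the members hold up to 10 non-hydrogen atoms.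

What is the starting molecule? It is `[H]/N=[CH:6]\[N:2](C)/[C:9](=N/[H])[C:1](=O)O`, an open chain built around a tertiary nitrogen, N2. N2 bears a methyl group and two carbons, C6 and C9. C6 carries one hydrogen and a double bond to an imine nitrogen that has its own hydrogen. C9 carries a double bond to a second imine nitrogen, also with a hydrogen, and a single bond to C1, the carbon of a carboxylic acid group.

Which bonds change? C1-C6 forms, joining the acid carbon to the imine carbon. C1-C9 breaks, and N2-C6 breaks. N2-C9 rises to a double bond.

What is new in the products? The chain has become two molecules. One is the carbodiimide `C[N:2]=[C:9]=N`, in which C9 bears two double bonds and no carbon, and N2 bears only the methyl group and C9. The other is the imine `[H]/N=[CH:6]\[C:1](=O)O`, in which C6 bears the acid carbon C1 beside its hydrogen and its imine nitrogen.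

In this class one molecule passes through the saddle point; its barriers here are measured from the minimum at the reactant end of the path, at B3LYP-D3(BJ)/def2-SVP, on that level's own geometries and harmonic frequencies, the gas ideal at 1 atm, 298.15 K. A free energy of activation holds more than the electronic barrier: the changes in zero-point energy and thermal enthalpy, and the entropy change times minus the temperature. -5.3 kcal/mol: that is the correction of this step, whose barrier is 86.1 kcal/mol in electronic energy and 80.8 kcal/mol in free energy. -1.3 kcal/mol is the entropy term by itself: translation and nearly all rotation of the single molecule carry through to the saddle point unchanged. Over 151 counted steps of the class: a median correction of -3.0 kcal/mol, -4.1 kcal/mol to -1.5 kcal/mol for four in five; this step's correction lies under that range. To estimate a further step of this class, take 3.0 kcal/mol off its electronic barrier and expect to be within 1.5 kcal/mol, as for at least four in five counted steps. Applied here the rule yields 83.1 kcal/mol, the calculation 80.8 kcal/mol; that leaves 2.3 kcal/mol, which is outside the margin.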